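Which bonds change in the step `Brc1ccc(-[n:7]2[n:1][n:2][c:8](-c3ccccc3)[n:3]2)cc1>>Brc1ccc([N-:7][N+:3]#[C:8]c2ccccc2)cc1.[N:1]#[N:2]`, and how high is its barrier? As drawn, the reactant `Brc1ccc(-[n:7]2[n:1][n:2][c:8](-c3ccccc3)[n:3]2)cc1` carries a bromophenyl group on N7, the bromine para to the ring nitrogen, and an unsubstituted phenyl group on C8. The step drawn here, read from left to right, is a loss of dinitrogen from a 2,5-disubstituted tetrazole to a nitrile imine. The heterocycle of the reactant has five members, four nitrogen atoms and one carbon atom, and runs from N7 through N1, N2, C8 and N3 back to N7. N7 and C8 are the two ring atoms with substituents; N1, N2 and N3 bear none, and no ring atom carries hydrogen. N1 and N2 are neighbours and lie between N7 and C8 on one side of the ring, while N3 alone lies between them on the other side. Two ring bonds break, N7-N1 and C8-N2, and these are the two bonds that tie N1 and N2 to the remaining ring atoms. N3 stays bonded to N7 and to C8, and both substituents stay where they are, each with its benzene ring as drawn. What is new on the right of the arrow is a free molecule of dinitrogen, `[N:1]#[N:2]`, with a triple bond between N1 and N2, and an open chain, `Brc1ccc([N-:7][N+:3]#[C:8]c2ccccc2)cc1`, in which C8-N3 is drawn as a triple bond, N3 bears a formal positive charge and N7 a formal negative charge. On geometries from B3LYP-D3(BJ)/def2-SVP throughout: electronic energies in the gas phase, with barriers from the reactant at its lowest located minimum. The barrier of this step: 44.7 kcal/mol at M06-2X/def2-TZVP; 46.4 kcal/mol at ωB97M-V/def2-TZVP; the move, +1.7 kcal/mol. In its class, 171 steps computed alike, the same change comes to +1.3 kcal/mol in the median and to between +0.7 kcal/mol and +1.8 kcal/mol in eight of ten: this step lies inside that span. In eight of ten or more of these steps the class's median, added to the barrier at M06-2X/def2-TZVP, gave the barrier at ωB97M-V/def2-TZVP to within 0.6 kcal/mol: on a next step of the class computed alike allow for that much. For this step the sum is 46.0 kcal/mol and the barrier at ωB97M-V/def2-TZVP 46.4 kcal/mol: 0.4 kcal/mol apart, within the allowance; with nothing added the two barriers lie 1.7 kcal/mol apart; this step is one of the 171 steps counted.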